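In `O=[C:8]1[CH:3]=[C:6](c2ccccn2)[C@@H:9]1F` a four-membered ring of carbon atoms is the core of the molecule. C8 is the ketone carbon of that ring and carries the oxygen. On one side of C8 stands C3, which bears a hydrogen and is joined by the ring's double bond to C6. C6 carries a pyridine ring, attached through the carbon next to the ring nitrogen. On the other side of C8 stands C9, the one saturated ring carbon and the one stereocentre of the molecule, with a fluorine and a hydrogen on it. C9 is also bonded to C6, and this completes the ring. The fluorine therefore stands directly on one end of C8-C9, the carbonyl carbon is the other end of that bond, and the pyridine ring stands on the carbon next to C9.

The step under study is `O=[C:8]1[CH:3]=[C:6](c2ccccn2)[C@@H:9]1F>>O=[C:8]=[CH:3]/[C:6](c1ccccn1)=[CH:9]\F`. Set side by side, the two drawings show the ring gone and an open chain in its place, running from C8 through C3 and C6 to C9. C8-C9 breaks. C8-C3 rises to a double bond, and C8 then carries two double bonds, one to oxygen and one to C3, which makes the product a ketene. C6-C9 rises to a double bond, and C3-C6 drops to a single bond. These are the four bonds of the ring, each one changing once, and no bond forms between atoms that were apart in the reactant. The fluorine, the pyridine ring and the hydrogens stay on their carbons throughout. In the product C9 is a stereocentre no longer: it is the end of a carbon-carbon double bond, with fluorine and hydrogen as its substituents, and the pyridine ring stands on the other carbon of that double bond. What remains is a question for the calculation: how high is the saddle point that separates these two structures?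

Each number in a solvent rests on single points at the gas-phase geometries, in electronic energy at B3LYP-D3(BJ)/def2-SVP, and is set against the gas phase; the barrier is counted from the minimum at the reactant end of the path; up to 0.5 kcal/mol counts as about the same. In the calculation, the ring opening has a barrier of 34.0 kcal/mol in the gas phase. For acetonitrile, the conductor-like model raises the barrier by 1.2 kcal/mol; SMD raises it by 1.8 kcal/mol. For toluene, the conductor-like model raises the barrier by 0.7 kcal/mol; SMD raises it by 1.4 kcal/mol. Between the two solvents in the conductor-like model the barrier differs by 0.5 kcal/mol, which counts as about the same. Charges are IAO charges. The labelled atoms are, as drawn, the ring carbons C8, C3, C6 and C9; at them C8-C9 breaks, C8-C3 rises to a double bond, C6-C9 rises to a double bond and C3-C6 drops to a single bond. The labelled atoms bear about as much charge, whatever its sign, at the transition state as at the reactant end of the path. Take 100 steps computed alike whose labelled atoms bear about as much charge, signs aside, at the transition state: acetonitrile in the conductor-like model lowers the barrier in 51 of them, leaves it about the same in 33 and raises it in 16; this step is among the 16 with the higher barrier; in SMD acetonitrile raises this step's barrier.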